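Start with what the drawing shows. The diene `[CH2:2]=[CH:4][C:3](=[CH2:1])S(C)(=O)=O` carries a methylsulfonyl group on C3, and C3 sits right next to C1, one end of the diene; C2 is the other end, joined through C4. The aldehyde in the difluoromethyl member is `[O:7]=[CH:6]CC(F)F`, with C6 and O7 as its carbonyl atoms, a methylene on C6 and the difluoromethyl group on that methylene. The whole reaction as drawn is `CS(=O)(=O)[C:3]([CH:4]=[CH2:2])=[CH2:1].FC(F)C[CH:6]=[O:7]>>CS(=O)(=O)[C:3]1=[CH:4][CH2:2][C@@H:6](CC(F)F)[O:7][CH2:1]1`. Two bonds form, C2-C6 and C1-O7. C6-O7 drops to a single bond, C2-C4 and C3-C1 drop to single bonds, and C4-C3 rises to a double bond.

The other member swaps that aldehyde for `[O:7]=[CH:6]Cc1ccco1`. Diene, carbonyl and methylene stay as they were; only the group on the methylene changes, from difluoromethyl to 2-furyl. That group sits on no atom that gains a bond, but on an atom next to one: the methylene stands between it and C6.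

From these structures the forecaster reasoned that the sulfonyl group would make the diene electron-poor and that the aldehyde would have to supply the electrons. It reasoned that the two fluorines would pull density through the methylene and leave O7 a poorer donor toward C1. The forecaster expected the furan ring to leave the oxygen more available. It also expected dispersion stabilisation from the flat ring in the endo arrangement, a gain that the difluoromethyl group could not match. The forecaster expected the 2-furyl member to have the lower barrier and named a size for the gap.

Unless something else is named, barriers are counted from the separated molecules and given in electronic energy, in the gas phase, at ωB97M-V/def2-TZVP//B3LYP-D3(BJ)/def2-SVP. The blind forecast that the 2-furyl member would have the lower barrier holds: the barrier in electronic energy above the separated molecules at ωB97M-V/def2-TZVP//B3LYP-D3(BJ)/def2-SVP in the gas phase for the difluoromethyl member, 20.3 kcal/mol, is higher than that for the 2-furyl member, 18.0 kcal/mol. On the size of the gap, the blind forecast of 1.5 kcal/mol for the gap by which the 2-furyl member would lie below the other, both barriers taken in electronic energy above the separated molecules at ωB97M-V/def2-TZVP//B3LYP-D3(BJ)/def2-SVP in the gas phase, came out 0.8 kcal/mol too small, which counts as a hit. As one plain difference, the barrier in electronic energy above the separated molecules at ωB97M-V/def2-TZVP//B3LYP-D3(BJ)/def2-SVP in the gas phase of the difluoromethyl member lies 2.3 kcal/mol above that of the 2-furyl member.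

Now the transition states, where the reacting atoms form a ring of six atoms in an endo shape in each member. The changed group hangs one carbon away from C6. The next bond to ask about is C2-C6, and then C1-O7. The charges are IAO charges and the bond orders are of Wiberg's kind, in the IAO basis, at B3LYP-D3(BJ)/def2-SVP. At the transition state of the difluoromethyl member, C2-C6 and C1-O7 are about equally far along. The same question goes to the furan-bearing aldehyde. C1-O7 and C2-C6 are about equally far along at the transition state of the 2-furyl member. On the position along the path, the transition state is central in both members. For the forming bonds and their four end atoms, the two members are about the same in the C2-C6 distance, the C1-O7 distance, the charge on C2, the charge on C1, the charge on C6 and the charge on O7, all at the transition state.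

With the ring closed at the end of the step, the reaction energy in electronic energy between the separate, relaxed molecules of the two sides at ωB97M-V/def2-TZVP//B3LYP-D3(BJ)/def2-SVP in the gas phase for the difluoromethyl member, -32.8 kcal/mol, is lower than that for the 2-furyl member, -30.7 kcal/mol. Finally, the barrier in electronic energy above the separated molecules at B3LYP-D3(BJ)/def2-SVP in the gas phase for the 2-furyl member, 11.3 kcal/mol, is lower than that for the difluoromethyl member, 14.4 kcal/mol.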